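A: Start from `CNC(C)(C)C(N)=O`, with labels `C[C:1](C)([C:4](N)=O)[NH:8][CH3:7]`. C1 is a quaternary carbon. It carries two methyl groups, the amide carbon C4 and the amine nitrogen N8. N8 bears one hydrogen and the methyl carbon C7, and H7 is one of the hydrogens on C7.

B: And the products?

A: `[CH2:7]=[NH+:8][C-:1](C)C` and `N[CH:4]=O`. In the first, C1 is drawn with a negative charge, and N8 with a positive charge and a double bond to C7. The second takes up C4 and H7.

B: So three bonds change as drawn. C4-H7 forms, C1-C4 breaks, C7-H7 breaks. Which ring do the reacting atoms trace?

A: H7, C7, N8, C1 and C4, a ring of five atoms.

B: What would one expect from the structures alone?

A: The forecaster reasoned that the lone pair on N8 pushes H7 off C7 as a hydride toward the carbonyl carbon C4. It thought that C1-C4 would weaken only once electron density had gathered on C4. It therefore expected the hydrogen transfer to come before the carbon-carbon cleavage, and it expected a path in two stages through a single transition state.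

B: And on the position of the transition state and the height of the barrier?

A: The forecaster judged that the charged product would make the step strongly uphill. It reasoned that the ring of five atoms would leave the transfer a compressed geometry. It expected a late transition state and a very large barrier.

B: Then let us walk the path. Two conventions come in here.

A: For the energies, energies are given in electronic energy at B3LYP-D3(BJ)/def2-SVP in the gas phase, unless something else is named, and a barrier is counted from the minimum at the reactant end of the path. For the bonds, the bond orders are of Wiberg's kind, in the IAO basis.

B: Where do H7 and C4 stand near the start of the stretch?

A: By the calculation, at 1% of the stretch of the path in which the bonds change the electronic energy at B3LYP-D3(BJ)/def2-SVP in the gas phase is 15.8 kcal/mol above the minimum at the reactant end of the path, with C4-H7 at 2.20 Å (bond order 0.02), C1-C4 at 1.80 Å (0.79), C7-H7 at 1.11 Å (0.93).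

B: Next I want to look beyond the top, at what still holds H7 to C7 and C4 to C1.

A: On the product side, at 74% of that stretch the energy is 55.0 kcal/mol, with C4-H7 at 1.14 Å (bond order 0.81), C1-C4 at 2.39 Å (0.13), C7-H7 at 1.89 Å (0.11).

B: Where between these two points is the top?

A: By the calculation, the transition state lies at 49% of the stretch of the path in which the bonds change. On its character: the blind forecast that the transition state would be late holds: judged by how far the bond changes have come, the transition state is late.

B: Now the sequence. Where does each bond reach its midpoint?

A: For the carbon-carbon bond, C1-C4 is half changed at 42% of the stretch of the path in which the bonds change. For the two bonds to H7, C4-H7 is half changed at 45% of that stretch, and C7-H7 is half changed at 45% of that stretch.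

B: And the verdict on the sequence?

A: On that, the blind forecast that C4-H7 would change before C1-C4 along the path stays open: the calculation does not settle it. At the top itself, C7-H7 and C1-C4 are about equally far along at the transition state.

B: What of the number of stages?

A: Here the blind forecast that the path would run in two stages does not hold: the path runs in one stage.

B: How high is the top?

A: The calculation gives a barrier of 62.2 kcal/mol in electronic energy above the minimum at the reactant end of the path at B3LYP-D3(BJ)/def2-SVP in the gas phase. Beside it stands a barrier of 69.8 kcal/mol in electronic energy above the minimum at the reactant end of the path at ωB97M-V/def2-TZVP//B3LYP-D3(BJ)/def2-SVP in the gas phase.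

B: And the forecast height?

A: On the height, the blind forecast of 68.0 kcal/mol for the barrier in electronic energy above the minimum at the reactant end of the path at B3LYP-D3(BJ)/def2-SVP in the gas phase came out 5.8 kcal/mol too high.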